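The forecaster thought of one ring on seeing `C[C:1](=[CH2:6])[C:2](F)=[CH2:4].Brc1ccc(C[CH:7]=[O:9])cc1>>C[C:1]1=[C:2](F)[CH2:4][C@H:7](Cc2ccc(Br)cc2)[O:9][CH2:6]1`: a six-membered ring closing through C4-C7 and C6-O9. The step drawn here, read from left to right, is a hetero-Diels-Alder reaction of a diene with a heterodienophile. I fix the roles before going on: partner A is `[CH2:6]=[C:1](C)[C:2](=[CH2:4])F`, which bears C1, C2, C4 and C6, and partner B is `[O:9]=[CH:7]Cc1ccc(Br)cc1`, which bears C7 and O9.

I read the drawing myself now, atom by atom. C2 bears the fluorine. C1 bears the methyl group. C4 and C6 are the two methylene ends. C7 is the aldehyde carbon, doubly bonded to O9, and it carries a para-bromobenzyl group. Two bonds form: C4-C7 and C6-O9. C2-C1 rises to a double bond. C4-C2 drops to a single bond. C1-C6 drops to a single bond. C7-O9 drops to a single bond. That settles the bookkeeping, and I move on to the forecast.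

The forecaster reasoned that the fluorine would push density through its lone pairs onto C4. It reasoned that C4 would be the nucleophilic end and C7 the electrophilic atom. The methyl group on C1 should help C6 less. The forecaster concluded that C4-C7 should be clearly shorter than C6-O9 at the transition state. The forecaster reasoned that the aldehyde would be an unactivated partner, with no electron-withdrawing group and no acid catalyst. It expected a barrier above that of an activated carbonyl partner. It expected a strongly exothermic ring closure and a central transition state.

Now I open the calculation, one bond at a time. The saddle point has C4-C7 at 1.96 Å at the transition state. The forecast of 2.05 Å for C4-C7 is 0.09 Å longer than the calculated value and counts as a hit. I turn to the oxygen end. The optimised structure places C6-O9 at 2.13 Å. The forecast of 2.45 Å for C6-O9 is 0.32 Å longer than the calculated value. For scale, the path finishes with C4-C7 at 1.54 Å at the product end of the path and C6-O9 at 1.41 Å.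

Lengths alone leave me short of a position on the path, so I need electron counts. By bond order is meant the Wiberg bond order in the IAO basis, by charge the IAO charge, at B3LYP-D3(BJ)/def2-SVP. The saddle point carries a C4-C7 bond order of 0.52 at the transition state and a C6-O9 bond order of 0.30. Along the old framework I find a C2-C1 bond order of 1.32, a C4-C2 bond order of 1.35 and a C1-C6 bond order of 1.50. The carbonyl shows a C7-O9 bond order of 1.43. C4-C7 has covered 53% of the way to its product bond order. C6-O9 has covered 31% of the way to its product bond order. On average the two forming bonds stand at 42% of their change in bond order. The blind forecast that the transition state would be central holds: this is a central transition state. One more line on the route: the path has a single stage.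

Where does the charge go? Partner A has given up 0.24 e of charge at the transition state, and partner B has taken up 0.24 e of charge at the transition state. At the oxygen I set a charge of -0.38 e on O9 at the reactant end of the path beside a charge of -0.48 e on O9 at the transition state. At the methylene end of the new carbon-oxygen bond I set a charge of -0.28 e on C6 at the reactant end of the path beside a charge of -0.14 e on C6 at the transition state. I check the frontier orbitals too. Here the gap from the HOMO of partner A to the LUMO of partner B at B3LYP-D3(BJ)/def2-SVP, 5.6 eV, and the gap from the HOMO of partner B to the LUMO of partner A at B3LYP-D3(BJ)/def2-SVP, 5.7 eV, are about the same.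

That leaves the energies, and I take them last. Unless something else is named, an energy here is an electronic energy at ωB97M-V/def2-TZVP on geometries from B3LYP-D3(BJ)/def2-SVP in the gas phase and a barrier is counted from the separated molecules. I start with the cost of bending the two molecules and the reward of their contact. The 26.3 kcal/mol of electronic energy to distort partner A, the 16.4 kcal/mol of electronic energy to distort partner B and the electronic interaction energy of -27.9 kcal/mol between them add up to the barrier of 14.8 kcal/mol in electronic energy above the separated molecules at B3LYP-D3(BJ)/def2-SVP in the gas phase. Then the medium. The barrier, counted from the separated molecules, rises by 1.5 kcal/mol on the way from the gas phase into the SMD (solvation model based on density) continuum model of toluene, at B3LYP-D3(BJ)/def2-SVP, in electronic energy. The barrier, counted from the separated molecules, rises by 2.4 kcal/mol on the way from the gas phase into the SMD (solvation model based on density) continuum model of acetonitrile, at B3LYP-D3(BJ)/def2-SVP, in electronic energy. The overall step comes with a reaction energy of -29.7 kcal/mol between the separate, relaxed molecules of the two sides, in electronic energy at ωB97M-V/def2-TZVP//B3LYP-D3(BJ)/def2-SVP in the gas phase.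

One question remains: how high is the climb? Keeping the structures of the saddle point and of the minima on both sides as B3LYP-D3(BJ)/def2-SVP gave them, the barrier in electronic energy above the separated molecules in the gas phase is 14.8 kcal/mol at B3LYP-D3(BJ)/def2-SVP, 22.9 kcal/mol at M06-2X/def2-TZVP, 13.1 kcal/mol at PBE0-D3(BJ)/def2-SVP, 17.4 kcal/mol at PBE0-D3(BJ)/def2-TZVP and 22.0 kcal/mol at ωB97M-V/def2-TZVP. The blind forecast of 27.0 kcal/mol for the barrier in electronic energy above the separated molecules at ωB97M-V/def2-TZVP//B3LYP-D3(BJ)/def2-SVP in the gas phase lies 5.0 kcal/mol over the calculated value.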